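The forecaster's first thought, as I retell it to myself, was that both hydrogens would go onto the two ends of the three-atom chain in a single cyclic event. I keep that in mind and read the drawing. Partner A is `C[CH-:5]/[NH+:4]=[N:8]\C`, which bears N4, C5 and N8, and partner B is `[H][H]`, which bears Ha and Hb. The whole change is `C/[N:8]=[NH+:4]\[CH-:5]C.[H][H]>>C[NH:8][NH:4][CH2:5]C`. C5 carries the formal negative charge, N4 the positive one, and N8 is the other end of the chain. C5-Ha forms. N8-Hb forms. Hb-Ha breaks. The reacting atoms close a ring of five at the saddle point.

Now the forecaster's route to the barrier. The forecaster reasoned that Hb-Ha would have to be stretched while both new bonds would be only partly made. It reasoned that the hydrogen molecule would span the gap between C5 and N8 poorly, and that this would add to the cost. The forecaster judged the methyl groups to be of small weight. The forecaster concluded that the addition should be feasible but not easy.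

Then the lengths. The forecaster expected Hb-Ha to be clearly lengthened at the saddle point. It expected C5-Ha to be long and only partly formed. The forecaster argued that a stretched breaking bond and unfinished forming bonds would place the transition state neither early nor late, so it guessed central.

I go on to the calculation, geometry before energy. I start with the bond that breaks. At the outset the optimised structure has an Hb-Ha distance of 0.77 Å at the reactant end of the path. At the top of the path I find an Hb-Ha distance of 0.95 Å at the transition state. On this length, the forecast of 1.02 Å for Hb-Ha was 0.07 Å too long, which counts as a hit.

Next the bond to carbon. The computed saddle point has a C5-Ha distance of 1.75 Å, and the end of the path shows a C5-Ha distance of 1.12 Å at the product end of the path. The blind forecast of 1.55 Å for C5-Ha at the transition state was 0.20 Å too short.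

The nitrogen end completes the ring. There I read an N8-Hb distance of 1.50 Å, against an N8-Hb distance of 1.03 Å at the product end of the path.

Now the height of the climb. A convention before any energy: what follows is electronic energy at ωB97M-V/def2-TZVP on geometries from B3LYP-D3(BJ)/def2-SVP in the gas phase wherever nothing else is named, with each barrier counted from the complex of the two partners. The climb comes out as a barrier of 23.5 kcal/mol in electronic energy above the complex of the two partners at ωB97M-V/def2-TZVP//B3LYP-D3(BJ)/def2-SVP in the gas phase. As for the height, the blind forecast of 23.0 kcal/mol for the barrier in electronic energy above the complex of the two partners at ωB97M-V/def2-TZVP//B3LYP-D3(BJ)/def2-SVP in the gas phase was 0.5 kcal/mol too low, which counts as a hit. Beyond the saddle point the calculation gives a reaction energy in electronic energy between the minima at the two ends of the path at ωB97M-V/def2-TZVP//B3LYP-D3(BJ)/def2-SVP in the gas phase that comes to -44.1 kcal/mol.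

What remains is how far each bond has come at the top. I need a measure for that: the bond orders are of Wiberg's kind, in the IAO basis and the charges are IAO charges, at B3LYP-D3(BJ)/def2-SVP. For the carbon end, C5-Ha has made 35% of its change in bond order at the transition state. For the nitrogen end, N8-Hb has made 39% of its change in bond order. For the hydrogen molecule, Hb-Ha has made 41% of its change in bond order. I set the two new bonds side by side: N8-Hb and C5-Ha are about equally far along at the transition state. On average the three forming and breaking bonds stand at 38% of their change in bond order at the transition state. The same analysis yields a synchronicity of 0.96 at the transition state. One question is left, where the saddle point lies along the path: the blind forecast that the transition state would be central does not hold: the transition state is early.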